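How high is the barrier when ammonia borane passes two hydrogens to a ketone that carries a silyl group, and how far does its value differ from one setting to another?

The ketone is `C[Si](C)(C)C[C:2](C)=[O:1]`: the carbonyl carbon C2 bears a methyl group and a methylene group, and that methylene group carries the trimethylsilyl group. O1, the carbonyl oxygen, is bonded to C2 alone and has no hydrogen. The partner is `[BH3-:9][NH3+:8]`: boron B9 and nitrogen N8 are joined by a single bond, each carries three hydrogens, and the drawing puts a formal negative charge on B9 and a formal positive charge on N8. H9 is one of the hydrogens on B9, and H8 is one of those on N8. One molecule thus has a hydrogen on each of two neighbouring atoms, and the other has two neighbouring atoms that lack one.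

The products as drawn are `[BH2:9][NH2:8]` and `C[Si](C)(C)C[C@@H:2](C)[OH:1]`. Reading the labels across the arrow, H9 leaves B9 and ends on C2, and H8 leaves N8 and ends on O1. So the H9-C2 and H8-O1 bonds form, the B9-H9 and H8-N8 bonds break, and C2-O1 drops to a single bond. In the alcohol, C2 bears four different groups: the methyl group, the silylmethyl group, the former H9 and the hydroxyl group. The other product keeps B9 bonded to N8, with two hydrogens on each and no formal charge on either atom. The trimethylsilyl group and the methyl group take part in none of these bond changes. What remains to be answered is the height of the barrier for this exchange.

No structure was relaxed in a solvent: each number there rests on single points at the gas-phase geometries and is set against the gas phase; energies are electronic, at B3LYP-D3(BJ)/def2-SVP, the barrier counted from the complex of the two partners; 0.5 kcal/mol or less counts as about the same. For this transfer of H9 and H8 the calculation gives a barrier of 19.2 kcal/mol in the gas phase. In acetonitrile the conductor-like model raises the barrier by 4.0 kcal/mol and SMD raises it by 5.2 kcal/mol. In toluene the conductor-like model raises the barrier by 2.2 kcal/mol and SMD raises it by 2.4 kcal/mol. Of the two solvents in the conductor-like model, acetonitrile gives the higher barrier, by 1.8 kcal/mol. By charge is meant the IAO charge. The named atoms are, as drawn, O1 and C2 of the carbonyl group, H9 on boron B9 and H8 on nitrogen N8; at them H8-O1 and H9-C2 form, H8-N8 and B9-H9 break, and C2-O1 drops to a single bond. At the transition state the named atoms bear about as much charge, signs aside, as at the reactant end of the path. In every 100 steps computed alike whose named atoms bear about as much charge, signs aside, at the transition state, acetonitrile in the conductor-like model lowers the barrier in 51, raises it in 16 and leaves it about the same in 33: this step belongs to the 16 with the higher barrier; in SMD acetonitrile raises this step's barrier.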